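The bonds to be made and broken stand in the drawing `CCC[N:6]1[CH2:5][CH2:9][C:7]1=O>>CCC[N:6]=[C:7]=O.[CH2:5]=[CH2:9]`: C9-C7 and C5-N6 break, C9-C5 rises to a double bond, and N6-C7 rises to a double bond. The step drawn here, read from left to right, is a [2+2] cycloreversion of a beta-lactam to an alkene and an isocyanate. The reactant is a four-membered ring of N6, C5, C9 and C7. N6 is the ring nitrogen and carries a propyl group. C7 is the carbonyl carbon, bonded to N6, to C9 and to the exocyclic oxygen. C5 and C9 are methylene carbons, each with two hydrogens. The product side holds two separate molecules. One is propyl isocyanate, a chain in which N6 carries the propyl group and C7 stands between N6 and the oxygen, with a double bond to each. The other is ethene, made up of C5, C9 and their four hydrogens.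

A reaction energy is the difference between the separate, relaxed molecules of the two sides; the energies are electronic, in the gas phase; both levels are run on one set of geometries, from B3LYP-D3(BJ)/def2-SVP. The reaction energy of this step is 19.1 kcal/mol at B3LYP-D3(BJ)/def2-SVP, 12.6 kcal/mol at B3LYP-D3(BJ)/def2-TZVP: a shift of -6.5 kcal/mol. In this class, with 46 steps counted, the shift has a median of -6.6 kcal/mol, eight of ten from -7.4 kcal/mol to -6.4 kcal/mol; this step is among those counted and lies inside that span. For a further step of this class, the reaction energy at B3LYP-D3(BJ)/def2-TZVP is estimated as the one at B3LYP-D3(BJ)/def2-SVP less 6.6 kcal/mol, allowing 0.8 kcal/mol (how far the span above reaches from its median); such a margin covers the move from one level to the other and says nothing of the error left at the second. For this step the rule yields 19.1 kcal/mol less 6.6 kcal/mol, that is 12.5 kcal/mol; the calculation at B3LYP-D3(BJ)/def2-TZVP has 12.6 kcal/mol; 0.1 kcal/mol apart, inside the margin.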